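`CC(C)[C:2](C)=[C:3]=O.C1CC1[CH:9]=[O:7]`

Two bonds have to be made in this reaction, C2-C9 and C3-O7, and no bond breaks as drawn: C2-C3 drops to a single bond, and C9-O7 drops to a single bond. The whole change is written `CC(C)[C:2](C)=[C:3]=O.C1CC1[CH:9]=[O:7]>>CC(C)[C@@:2]1(C)[C:3](=O)[O:7][C@@H:9]1C1CC1`. One reactant, `CC(C)[C:2](C)=[C:3]=O`, is a ketene. Its central carbon C3 carries two double bonds, one to C2 and one to an oxygen atom that stays outside the new ring. Its end carbon C2 carries a methyl group and an isopropyl group and has no hydrogen. The other reactant, `C1CC1[CH:9]=[O:7]`, is an aldehyde. Its carbonyl carbon C9 carries one hydrogen and a cyclopropyl group, and O7 is its carbonyl oxygen. The cyclopropyl group is a three-membered carbon ring, joined to the aldehyde carbon through one of its ring carbons, and it stands unchanged in the product. The product is `CC(C)[C@@:2]1(C)[C:3](=O)[O:7][C@@H:9]1C1CC1`. It holds a four-membered ring of three carbons and one oxygen. Read round the ring, the atoms stand in the order C2, C3, O7, C9. C3 keeps the oxygen outside the ring as a carbonyl group, and with O7 it makes up a cyclic ester. C2 keeps the methyl group and the isopropyl group and is bonded to four carbons. C9 keeps its hydrogen and the cyclopropyl group. C2 and C9 are neighbours in the ring, so the isopropyl, methyl and cyclopropyl groups all stand on adjacent ring atoms. Both C2 and C9 are stereocentres in the product, and the structure is drawn with one definite configuration at each. A card of this reaction's class is counted over 32 reactions that we have computed ourselves, each with a path that joins its two ends; each is, as drawn, a [2+2] cycloaddition of a ketene with a carbonyl compound to a beta-lactone; all of them pair a disubstituted ketene with an aliphatic aldehyde, and vary in the second group, beside methyl, on the ketene's end carbon and in the group on the aldehyde's carbonyl carbon. Energies are electronic energies at ωB97M-V/def2-TZVP//B3LYP-D3(BJ)/def2-SVP in the gas phase; a barrier counts from the separated molecules. The card's median barrier is 22.8 kcal/mol, and eight of ten of its barriers lie between 16.3 kcal/mol and 26.7 kcal/mol. The card's test on itself: each member is left out in turn and given the median of the others; the mean absolute error is 3.5 kcal/mol, and 25% of the estimates lie within two kcal/mol. For this reaction the estimate, the median of the other members, is 22.8 kcal/mol. Its calculated barrier is 27.8 kcal/mol. Against the card's middle eight tenths this barrier lies over the span's upper end. The estimate is 5.0 kcal/mol too low; this miss is larger than the card's mean error, 3.5 kcal/mol. At the saddle point, C2-C9: between 2.13 Å and 2.56 Å in eight of ten of the card's reactions, 2.35 Å by the card's estimate, 2.37 Å in the calculation; C3-O7: between 1.66 Å and 2.14 Å in eight of ten of the card's reactions, 1.85 Å by the card's estimate, 1.79 Å in the calculation. The saddle point is early, judged by how far the bond changes have come.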